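The forecaster pictured the step `COC(=O)[C:3]1=[C:9](C(F)F)[C@@H:7]2O[C@H:8]1[CH:5]=[CH:4]2>>COC(=O)[c:3]1[c:9](C(F)F)[cH:7]o[cH:8]1.[CH:4]#[CH:5]` as a bridged ether shedding its two-carbon bridge. As drawn, from left to right, this step is a retro-Diels-Alder loss of an alkyne from a 7-oxanorbornadiene to a furan. In the left-hand structure C7 and C8 are the bridgeheads, linked through the ring oxygen, and C4 and C5 are the bare bridge carbons, joined by a double bond. C3 carries the ester group and C9 the difluoromethyl group. C7-C4 and C8-C5 break. The ring of C3, C9, C7, C8 and the oxygen stays behind as the furan, while C4 and C5 leave as the alkyne. In the furan as drawn, C7-C9 and C3-C8 gain double-bond character, C9-C3 drops to a single bond, and C5-C4 ends up as a triple bond.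

The forecaster reasoned that both bridge bonds would break in one concerted move. Since C4 and C5 are alike and C7 and C8 are both bridgeheads, the two bonds should stretch to almost the same length. The forecaster judged that the ester and difluoromethyl groups would do little, because they sit off the breaking bonds. The forecaster thought the loss of a bare alkyne would be uphill in enthalpy. The forecaster expected a loose transition structure, rich in entropy, to ease the free-energy barrier. Both bonds would have to stretch a long way before the furan ring and the triple bond paid anything back, so the forecaster concluded that the transition state would be late.

Now the energies. Energies are given in free energy (harmonic, 1 M) at ωB97M-V/def2-TZVP//B3LYP-D3(BJ)/def2-SVP in the gas phase, unless something else is named, and a barrier is counted from the minimum at the reactant end of the path. For the fragmentation from end to end, the calculation arrives at a reaction energy in free energy (harmonic, 1 M) between the minima at the two ends of the path at ωB97M-V/def2-TZVP//B3LYP-D3(BJ)/def2-SVP in the gas phase that comes to 6.6 kcal/mol. The path has a single stage, and its saddle point has a single imaginary frequency of 562i cm-1. Getting the bicycle over that saddle point takes a barrier in free energy (harmonic, 1 M) above the minimum at the reactant end of the path at ωB97M-V/def2-TZVP//B3LYP-D3(BJ)/def2-SVP in the gas phase that comes to 37.8 kcal/mol. The blind forecast of 32.0 kcal/mol for the barrier in free energy (harmonic, 1 M) above the minimum at the reactant end of the path at ωB97M-V/def2-TZVP//B3LYP-D3(BJ)/def2-SVP in the gas phase was 5.8 kcal/mol too low.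

Next come the two bridge bonds, which open with C7-C4 measuring 1.55 Å at the reactant end of the path and C8-C5 measuring 1.55 Å. On the difluoromethyl side of the ring, the optimised structure has C7-C4 measuring 2.21 Å at the transition state. The forecast of 2.21 Å for C7-C4 was exactly right, which counts as a hit. The ester side of the ring shows C8-C5 measuring 2.09 Å. For that bond, the forecast of 2.18 Å for C8-C5 was 0.09 Å too long, which counts as a hit.

How far has the rest of the molecule come at that point? Charges are IAO charges and bond orders are Wiberg bond orders in the IAO basis, at B3LYP-D3(BJ)/def2-SVP. The bridge bonds carry a bond order of 0.36 for C7-C4 at the transition state and a bond order of 0.42 for C8-C5. Around the ring the calculation has a bond order of 1.31 for C7-C9, a bond order of 1.25 for C3-C8 and a bond order of 1.44 for C9-C3. The departing carbons share a bond order of 2.49 for C5-C4.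

The atoms on the breaking bonds can be followed by their charges as well. The bridge carbons open with C4 with a charge of -0.15 e at the reactant end of the path and C5 with a charge of -0.15 e. The same two atoms then show C4 with a charge of -0.20 e at the transition state and C5 with a charge of -0.21 e. The bridgeheads open with C7 with a charge of 0.08 e at the reactant end of the path and C8 with a charge of 0.08 e. These two then show C7 with a charge of 0.06 e at the transition state and C8 with a charge of 0.07 e.

The motion across the saddle point involves both bridge bonds: C7-C4 makes up 45% of the stretching of the two breaking bonds in the imaginary mode, and C8-C5 makes up 55% of the stretching of the two breaking bonds in the imaginary mode. Measured by bond order, C7-C4 stands at 63% of its change in bond order at the transition state, and C8-C5 stands at 57% of its change in bond order. On average the two breaking bonds stand at 60% of their change in bond order. The blind forecast that the transition state would be late does not hold: the transition state is central.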